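Which bonds change in this step, and what becomes of its barrier?

Start with the groups on the reacting atoms, as the drawing has them: `C[C:8](=[O:9])[SiH2:4]C1CC1>>C[C:8][O:9][SiH2:4]C1CC1`. As drawn, from left to right, this step is a 1,2-shift of silicon from carbon to oxygen in an acylsilane.

In the reactant, C8 is a carbonyl carbon that carries a methyl group, with a double bond to O9 and a single bond to Si4. Si4 bears two hydrogens and a cyclopropyl group in addition to C8. O9 has C8 as its one partner. Si4-C8 breaks, Si4-O9 forms, and Si4 passes from C8 to O9. C8-O9 drops to a single bond. In the product O9 stands between C8 and Si4, joined to each by a single bond. C8 is left with two bonds as drawn, one to its methyl group and one to O9, and it carries no hydrogen.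

Every structure stays as optimised in the gas phase; a solvent model changes the energy alone; barriers are told in electronic energy, at B3LYP-D3(BJ)/def2-SVP; as its zero a barrier has the reactant at its lowest located minimum. From the gas phase to a conductor-like polarizable continuum model of toluene this step's barrier goes from 35.6 kcal/mol to 35.9 kcal/mol; that makes a shift of +0.3 kcal/mol. Among the steps counted for the class, 105 in all, the median shift of the barrier is +0.5 kcal/mol; eight of ten lie between +0.1 kcal/mol and +0.9 kcal/mol; this step is one of the counted; it lies within that span. As for a further step of this class, its barrier in the gas phase plus 0.5 kcal/mol stands for the one in the conductor-like model of toluene, in most cases within 0.4 kcal/mol (so far does the span reach from its median); what the margin covers is the shift's spread among the counted steps, not a model's error; at 0.4 kcal/mol the margin is over half of the median's 0.5 kcal/mol: the rule says which way the barrier shifts rather than how far. For the step at hand, 35.6 kcal/mol plus 0.5 kcal/mol gives 36.1 kcal/mol, beside 35.9 kcal/mol computed in the conductor-like model of toluene; the two lie 0.2 kcal/mol apart, inside the margin; had nothing been added, 0.3 kcal/mol would lie between the two.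

How often such an estimate holds was counted on some computed cases of the class; for further cases it may hold less often.

This step's gas-phase barrier is better taken from ωB97M-V/def2-TZVP, which on the same geometries gives 27.9 kcal/mol.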